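`C[C:6]1=[C:9](Br)[CH2:1]O[CH2:8]1>>C[c:6]1[c:9](Br)[cH:1]o[cH:8]1.[H][H]`

`C[C:6]1=[C:9](Oc2ccccc2)[CH2:1]O[CH2:8]1>>C[c:6]1[c:9](Oc2ccccc2)[cH:1]o[cH:8]1.[H][H]`

Each of the two reactions drawn here, read from left to right, is a loss of dihydrogen from a five-membered ring (a 1,4-elimination across the ring).

Common to the bromo member and the phenoxy member is the ring: five atoms, namely the oxygen, the two methylene carbons C1 and C8 flanking it, and the alkene carbons C6 and C9, joined by a double bond. C6 carries a methyl group in both molecules and is bonded to C8; C9 is bonded to C1. In both reactions one new bond forms, H1-H8, and two bonds break, H1-C1 and C8-H8. Each methylene carbon gives up one hydrogen, and the two hydrogens leave as dihydrogen. In the drawn ring, C1-C9 and C6-C8 rise to double bonds, and C9-C6 drops to a single bond. The one group that differs stands on C9: a bromine atom in the bromo member, a phenoxy group, attached through its oxygen, in the phenoxy member. C9 bears no hydrogen; it is bonded directly to C1, which gives up H1, and it stands two bonds from C8, which gives up H8, by way of C6. The bromo member yields dihydrogen and a furan with the bromine on C9 and the methyl group on C6; the phenoxy member yields dihydrogen and the corresponding furan with the phenoxy group on C9.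

No lower barrier is named where the two lie within 1.0 kcal/mol; one set of geometries, from B3LYP-D3(BJ)/def2-SVP, serves both kinds of energy, and the harmonic frequencies come from there too; the barriers are given at B3LYP-D3(BJ)/def2-SVP, in the gas phase, all of them; for either member a barrier is the height above the reactant at its lowest located minimum; the free energies are for 298.15 K, each molecule taken as an ideal gas at 1 atm. In electronic energy, the bromo member has a barrier of 53.2 kcal/mol and the phenoxy member one of 51.6 kcal/mol: the two lie 1.6 kcal/mol apart, and the phenoxy member has the lower barrier. In free energy the barrier is 48.9 kcal/mol for the bromo member and 48.1 kcal/mol for the phenoxy member; with 0.8 kcal/mol between the two, the barriers are too close to call. Going from electronic energy to free energy, the barrier of the bromo member moves by -4.3 kcal/mol, that of the phenoxy member by -3.5 kcal/mol; with its sign, as the phenoxy member's barrier less the bromo member's, the gap reads -1.6 kcal/mol and then -0.8 kcal/mol: a move of 0.8 kcal/mol. Across 213 counted pairs of 178 reactions in this class, by size, the median move is 4.1 kcal/mol for a barrier and 0.3 kcal/mol for a gap, and eight gaps of ten move by 0.6 kcal/mol or less; the order that is called in electronic energy, in 60 pairs, stands in free energy in 41, is turned round in none and is too close to call in 19; this pair is one of those counted. For a further pair of this class, the gap in electronic energy stands for the gap in free energy, give or take 0.6 kcal/mol in eight cases of ten; a single barrier is another matter: its median move, 4.1 kcal/mol, is at least twice the gap's, 0.3 kcal/mol; none of these numbers says how accurate the harmonic treatment is. The gap of this pair moves by 0.8 kcal/mol, which lies beyond the 0.6 kcal/mol that covers eight cases of ten; and the order that is called in electronic energy cannot be called in free energy.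

How often such an estimate holds was counted on some computed cases of the class; for further cases it may hold less often.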